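Notes to self on `[CH:1]#[CH:7].FC(F)[S:4][OH:8]>>FC(F)[S@@:4]([CH:7]=[CH2:1])=[O:8]`. Two bonds form, C1-H8 and C7-S4, and one breaks, O8-H8. Go through the left side atom by atom. `[CH:1]#[CH:7]` is just the two carbons C1 and C7, drawn with a triple bond. `[OH:8][S:4]C(F)F` has S4 between the difluoromethyl carbon and O8, and H8 is on O8. On the right, `[CH2:1]=[CH:7][S@@:4](=[O:8])C(F)F` has S4 attached to C7, to the difluoromethyl carbon and to O8. H8 ends on C1, the carbon without sulfur. C1-C7 is drawn double there. O8 stays on S4 and is now drawn doubly bonded to it.

The step drawn here, read from left to right, is a syn addition of a sulfenic acid to an alkyne over five centres, giving the vinyl sulfoxide.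

One saddle point lies between these two ends, and its height can be quoted as several numbers, all of them correct. So, for later: how high is it under the convention used here? How far does that number move when the geometries stay fixed and the level of the energy changes? And what does a continuum medium do to it?

The convention for these notes: the level is ωB97M-V/def2-TZVP//B3LYP-D3(BJ)/def2-SVP in the gas phase, the energies are given in electronic energy and a barrier is counted from the separated molecules, unless something else is named. The step needs a barrier of 15.4 kcal/mol at ωB97M-V/def2-TZVP//B3LYP-D3(BJ)/def2-SVP in the gas phase, in electronic energy, above the separated molecules.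

Now keep the geometries and swap the level. The barrier in electronic energy above the separated molecules in the gas phase, always with the saddle point and the minima on both sides as optimised at B3LYP-D3(BJ)/def2-SVP, comes to 9.6 kcal/mol at B3LYP-D3(BJ)/def2-SVP, 13.1 kcal/mol at B3LYP/6-31G(d), 18.5 kcal/mol at M06-2X/6-311+G(d,p) and 15.4 kcal/mol at ωB97M-V/def2-TZVP.

Next, set two of those levels against the one that produced the geometries. With B3LYP-D3(BJ)/def2-SVP as the reference, B3LYP/6-31G(d)//B3LYP-D3(BJ)/def2-SVP gives a barrier, counted from the separated molecules, that is 3.5 kcal/mol higher, in electronic energy in the gas phase. With B3LYP-D3(BJ)/def2-SVP as the reference, M06-2X/6-311+G(d,p)//B3LYP-D3(BJ)/def2-SVP gives a barrier, counted from the separated molecules, that is 8.9 kcal/mol higher, in electronic energy in the gas phase.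

Last comes the medium, with one polar solvent treated by two continuum models and then a second solvent. Going from the gas phase to a conductor-like polarizable continuum model of acetonitrile at B3LYP-D3(BJ)/def2-SVP, in electronic energy, raises the barrier, counted from the separated molecules, by 3.4 kcal/mol. For the other model of that same solvent, going from the gas phase to the SMD (solvation model based on density) continuum model of acetonitrile at B3LYP-D3(BJ)/def2-SVP, in electronic energy, raises the barrier, counted from the separated molecules, by 2.7 kcal/mol. The second solvent is the remaining case: going from the gas phase to a conductor-like polarizable continuum model of toluene at B3LYP-D3(BJ)/def2-SVP, in electronic energy, raises the barrier, counted from the separated molecules, by 2.0 kcal/mol.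

That leaves where the step leads, the vinyl sulfoxide on the right.

The step has a -16.6 kcal/mol reaction energy at B3LYP-D3(BJ)/def2-SVP in the gas phase, in electronic energy, between the minima at the two ends of the path.

The step shows a -23.0 kcal/mol reaction energy at ωB97M-V/def2-TZVP//B3LYP-D3(BJ)/def2-SVP in the gas phase, in electronic energy, between the minima at the two ends of the path.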